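`C=[C:1]1C[C:6](C)=[N:3][N:5]=[N:8]1`

Five atoms make up the ring in which the bonds change at the saddle point: C1, C6, N3, N5 and N8. The reactant `C=[C:1]1C[C:6](C)=[N:3][N:5]=[N:8]1` is drawn as a six-membered ring that holds three nitrogen atoms in a row, a methylene group between two ring carbons, a methyl group on one of these carbons and an exocyclic methylene group on the other. In the product `C=[C:1]1C[C:6]1(C)[N:3]=[N+:5]=[N-:8]` the three carbons of that ring are closed to a three-membered ring, and the chain of three nitrogen atoms hangs from the carbon that bears the methyl group. Read off the drawings, C6-C1 forms and C1-N8 breaks, while C6-N3 drops to a single bond and N3-N5 rises to a double bond. The whole change is written as `C=[C:1]1C[C:6](C)=[N:3][N:5]=[N:8]1>>C=[C:1]1C[C:6]1(C)[N:3]=[N+:5]=[N-:8]`.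

What a review can take from this case is how one step is described at several levels. The saddle point and the minima on both sides were optimised at one level only, and every other level enters as single points on those geometries. As to conventions, the level is B3LYP-D3(BJ)/def2-SVP in the gas phase and the energies are given in electronic energy, unless something else is named; a barrier is counted from the minimum at the reactant end of the path.

How does the barrier differ when another level is applied to these geometries, and what does the dispersion term contribute?

On the dispersion term, at B3LYP-D3(BJ)/def2-SVP, in electronic energy, the D3(BJ) dispersion term moves the barrier, counted from the minimum at the reactant end of the path, by 0.1 kcal/mol, which counts as about the same. For the next level, going from B3LYP-D3(BJ)/def2-SVP to M06-2X/def2-TZVP//B3LYP-D3(BJ)/def2-SVP, in electronic energy in the gas phase, raises the barrier, counted from the minimum at the reactant end of the path, by 4.9 kcal/mol. For the remaining one, going from B3LYP-D3(BJ)/def2-SVP to ωB97M-V/def2-TZVP//B3LYP-D3(BJ)/def2-SVP, in electronic energy in the gas phase, raises the barrier, counted from the minimum at the reactant end of the path, by 6.0 kcal/mol.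

How high, then, is the barrier at each level? Set side by side for this one saddle point, the barrier in electronic energy above the minimum at the reactant end of the path in the gas phase, always with the saddle point and the minima on both sides as optimised at B3LYP-D3(BJ)/def2-SVP, comes to 63.6 kcal/mol at B3LYP-D3(BJ)/def2-SVP, 63.7 kcal/mol at B3LYP/def2-SVP, 68.4 kcal/mol at M06-2X/def2-TZVP and 69.6 kcal/mol at ωB97M-V/def2-TZVP.

What of the energy between the two minima? At the geometry's own level the calculation gives an 18.2 kcal/mol reaction energy in electronic energy between the minima at the two ends of the path at B3LYP-D3(BJ)/def2-SVP in the gas phase. With the dispersion term left out, the step has a 17.4 kcal/mol reaction energy in electronic energy between the minima at the two ends of the path at B3LYP/def2-SVP//B3LYP-D3(BJ)/def2-SVP in the gas phase. Next comes an 18.2 kcal/mol reaction energy in electronic energy between the minima at the two ends of the path at M06-2X/def2-TZVP//B3LYP-D3(BJ)/def2-SVP in the gas phase. The series closes with a 22.4 kcal/mol reaction energy in electronic energy between the minima at the two ends of the path at ωB97M-V/def2-TZVP//B3LYP-D3(BJ)/def2-SVP in the gas phase.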